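On seeing the two structures, the forecaster thought of a cycloaddition in which a ring diene meets a substituted alkene. The structures as drawn give the frame. Partner A is `C[C:2]1=[CH:3]C[CH:7]=[CH:9]1`, which bears C2, C3, C7 and C9, and partner B is `[CH2:5]=[C:4](F)C=O`, which bears C4 and C5. In partner A a five-membered ring carries a methyl group on C2, and the four carbons C3, C2, C9 and C7 run in a row, with C3 and C7 at the ends. In partner B the carbon C4 carries both the fluorine and the aldehyde group, while C5 is a methylene end. C3-C4 forms and C7-C5 forms, so the product `CC1=C[C@@H]2C[C@H]1[C@@](F)(C=O)C2` holds a new ring across the old one. The reacting atoms form a ring of six atoms at the transition state, and the path treated is the exo one, with the aldehyde carbonyl group s-cis to the C4-C5 double bond.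

The forecaster reasoned that the aldehyde group would pull electrons out of the alkene and that the methyl group would enrich the diene. It reasoned that C5 should take up the diene end more readily than the doubly substituted C4. The C7-C5 contact was therefore expected to be the shorter of the two at the saddle point, and the C3-C4 contact was expected to stay longer. For the barrier, the forecaster thought of related cyclopentadiene additions and of the cost of joining two molecules, and it expected the fluorine and the methyl group to add something to that cost. The forecaster judged that both new bonds would still be long beside product bonds, so the transition state should come early.

The geometry of the saddle point comes first. For the contact at the substituted carbon, the optimised structure has a C3-C4 distance of 2.56 Å at the transition state. The forecast of 2.45 Å for C3-C4 is 0.11 Å shorter than the calculated value and counts as a hit. At the methylene end the same structure shows a C7-C5 distance of 2.02 Å. On this second length, the forecast of 2.15 Å for C7-C5 is 0.13 Å longer than the calculated value and counts as a hit. For scale, the path ends with a C3-C4 distance of 1.57 Å at the product end of the path and a C7-C5 distance of 1.56 Å. The saddle point carries a single imaginary frequency of 466i cm-1, and within that motion C7-C5 makes up 85% of the stretching of the two forming bonds in the imaginary mode.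

How the electrons have moved by then is a question for bond orders; by bond order is meant the Wiberg bond order in the IAO basis, by charge the IAO charge, at B3LYP-D3(BJ)/def2-SVP. In the calculation, the bond order of C7-C5 at the transition state, 0.49, is larger than that of C3-C4, 0.20. The bonds of the old pi system show a bond order of 1.46 for C3-C2 at the transition state, a bond order of 1.37 for C9-C7 and a bond order of 1.38 for C4-C5, while the bond in the middle of the diene has a bond order of 1.37 for C2-C9. Counted as progress, C3-C4 has covered 21% of the way to its product bond order, and C7-C5 has covered 50% of the way to its product bond order. The two forming bonds have made 35% of their change in bond order on average. Regarding the position of the saddle point on the path: the blind forecast that the transition state would be early holds: this is an early transition state.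

The orbitals of the two molecules come next: the gap from the HOMO of partner A to the LUMO of partner B at B3LYP-D3(BJ)/def2-SVP, 3.5 eV, is smaller than the gap from the HOMO of partner B to the LUMO of partner A at B3LYP-D3(BJ)/def2-SVP, 7.2 eV.

The energies remain, and their convention is stated once: energies are given in free energy (harmonic, 1 atm) at ωB97M-V/def2-TZVP//B3LYP-D3(BJ)/def2-SVP in the gas phase, unless something else is named, and a barrier is counted from the separated molecules. Bending the two molecules into their shapes at the saddle point has a price, and the electronic distortion energy of partner A at B3LYP-D3(BJ)/def2-SVP in the gas phase, 14.9 kcal/mol, is larger than that of partner B, 9.9 kcal/mol. Against this stands an electronic interaction energy of -20.6 kcal/mol between the two distorted partners at the transition state at B3LYP-D3(BJ)/def2-SVP in the gas phase. The resulting climb is a barrier in electronic energy above the separated molecules at B3LYP-D3(BJ)/def2-SVP in the gas phase that comes to 4.1 kcal/mol. Across the whole step the computed balance is a -15.0 kcal/mol reaction energy in free energy (harmonic, 1 atm) between the separate, relaxed molecules of the two sides at ωB97M-V/def2-TZVP//B3LYP-D3(BJ)/def2-SVP in the gas phase. For the saddle point itself the calculation arrives at a barrier in free energy (harmonic, 1 atm) above the separated molecules at ωB97M-V/def2-TZVP//B3LYP-D3(BJ)/def2-SVP in the gas phase that comes to 26.6 kcal/mol. The blind forecast of 25.0 kcal/mol for the barrier in free energy (harmonic, 1 atm) above the separated molecules at ωB97M-V/def2-TZVP//B3LYP-D3(BJ)/def2-SVP in the gas phase lies 1.6 kcal/mol under the calculated value and counts as a hit.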